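`FC(F)(F)[C:2]([CH:6]=[CH2:7])=[O:3].C1CO[CH:4]=[CH:9]C1`

Two bonds have to be made: C7-C4 forms and O3-C9 forms. No bond is broken outright. C7-C6 drops to a single bond, C2-O3 drops to a single bond, C4-C9 drops to a single bond, and C6-C2 rises to a double bond.

The partners are the enone `[CH2:7]=[CH:6][C:2](=[O:3])C(F)(F)F`, which carries a trifluoromethyl group on C2, and the cyclic enol ether `C1=COCCC1`. They join to give `FC(F)(F)C1=CC[C@@H]2OCCC[C@@H]2O1`. At the saddle point the reacting atoms form a ring of six atoms, and the approach is endo.

How high is the saddle point? That question has several correct replies, and a convention comes first: the level is ωB97M-V/def2-TZVP//B3LYP-D3(BJ)/def2-SVP in the gas phase and the energies are given in electronic energy, unless something else is named; a barrier is counted from the separated molecules.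

Under that convention the step has a barrier in electronic energy above the separated molecules at ωB97M-V/def2-TZVP//B3LYP-D3(BJ)/def2-SVP in the gas phase that comes to 23.6 kcal/mol.

What does the zero-point energy do to it? With it the calculation finds a barrier in electronic energy with zero-point energy above the separated molecules at ωB97M-V/def2-TZVP//B3LYP-D3(BJ)/def2-SVP in the gas phase that comes to 25.0 kcal/mol.

And the thermal terms? Next comes a barrier in enthalpy above the separated molecules at ωB97M-V/def2-TZVP//B3LYP-D3(BJ)/def2-SVP in the gas phase that comes to 24.2 kcal/mol.

What happens on the way to a free energy? The harmonic treatment yields a barrier in free energy (harmonic, 1 atm) above the separated molecules at ωB97M-V/def2-TZVP//B3LYP-D3(BJ)/def2-SVP in the gas phase that comes to 39.0 kcal/mol. As a shift, going from electronic energy to free energy (harmonic, 1 atm) at B3LYP-D3(BJ)/def2-SVP in the gas phase raises the barrier, counted from the separated molecules, by 15.3 kcal/mol.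

Does the treatment of the low modes matter? With that correction the same saddle point shows a barrier in free energy (low modes after Grimme, 1 atm) above the separated molecules at ωB97M-V/def2-TZVP//B3LYP-D3(BJ)/def2-SVP in the gas phase that comes to 39.3 kcal/mol.

Which standard state is meant? For a dissolved species the usual reference is a concentration of one mole per litre and not the pressure of an ideal gas. On that reference the computed value is a barrier in free energy (low modes after Grimme, 1 M) above the separated molecules at ωB97M-V/def2-TZVP//B3LYP-D3(BJ)/def2-SVP in the gas phase that comes to 37.4 kcal/mol.

What do other levels say for the same geometries? Side by side, the barrier in electronic energy above the separated molecules in the gas phase, always with the saddle point and the minima on both sides as optimised at B3LYP-D3(BJ)/def2-SVP, comes to 15.5 kcal/mol at B3LYP-D3(BJ)/def2-SVP, 20.5 kcal/mol at B3LYP-D3(BJ)/def2-TZVP, 19.3 kcal/mol at M06-2X/6-31G(d), 23.4 kcal/mol at M06-2X/def2-TZVP and 23.6 kcal/mol at ωB97M-V/def2-TZVP.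

How do these stand against the level of the geometry itself? With the same functional, going from B3LYP-D3(BJ)/def2-SVP to B3LYP-D3(BJ)/def2-TZVP//B3LYP-D3(BJ)/def2-SVP, in electronic energy in the gas phase, raises the barrier, counted from the separated molecules, by 5.0 kcal/mol. With the other functional, going from B3LYP-D3(BJ)/def2-SVP to M06-2X/6-31G(d)//B3LYP-D3(BJ)/def2-SVP, in electronic energy in the gas phase, raises the barrier, counted from the separated molecules, by 3.8 kcal/mol, and going from B3LYP-D3(BJ)/def2-SVP to M06-2X/def2-TZVP//B3LYP-D3(BJ)/def2-SVP, in electronic energy in the gas phase, raises the barrier, counted from the separated molecules, by 8.0 kcal/mol.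

What does a surrounding medium do? For acetonitrile, going from the gas phase to a conductor-like polarizable continuum model of acetonitrile at B3LYP-D3(BJ)/def2-SVP, in electronic energy, moves the barrier, counted from the separated molecules, by 0.2 kcal/mol, which counts as about the same, and going from the gas phase to the SMD (solvation model based on density) continuum model of acetonitrile at B3LYP-D3(BJ)/def2-SVP, in electronic energy, moves the barrier, counted from the separated molecules, by 0.2 kcal/mol, which counts as about the same. For toluene, going from the gas phase to a conductor-like polarizable continuum model of toluene at B3LYP-D3(BJ)/def2-SVP, in electronic energy, moves the barrier, counted from the separated molecules, by 0.1 kcal/mol, which counts as about the same, and going from the gas phase to the SMD (solvation model based on density) continuum model of toluene at B3LYP-D3(BJ)/def2-SVP, in electronic energy, moves the barrier, counted from the separated molecules, by 0.3 kcal/mol, which counts as about the same.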